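`O=Cc1cccc([C:7]#[N+:8][S-:6])c1.Br[C:2]#[CH:5]>>O=Cc1cccc(-[c:7]2[n:8][s:6][c:2](Br)[cH:5]2)c1`

`COCc1cccc([C:7]#[N+:8][S-:6])c1.Br[C:2]#[CH:5]>>COCc1cccc(-[c:7]2[n:8][s:6][c:2](Br)[cH:5]2)c1`

One class holds both reactions shown: taken from left to right as drawn, either one is a 1,3-dipolar cycloaddition of a nitrile sulfide to an alkyne.

Both reactions have the same alkyne on the left-hand side, a two-carbon unit with bromine on C2 and hydrogen on C5. Its partner in both is an aryl nitrile sulfide: a benzene ring bonded to C7, with C7 triple-bonded to N8 and N8 bonded to S6. As drawn, N8 carries a positive formal charge and S6 a negative one. The left-hand side of each reaction thus holds two molecules, and the right-hand side holds one. In that product, the atoms C7, N8, S6, C2 and C5 make up a five-membered ring, and neither N8 nor S6 carries a formal charge. Two bonds form, C7-C5 and S6-C2, and these are the bonds that the right-hand side has and the left-hand side has not. No bond between labelled atoms is gone. C7-N8 and C5-C2, each drawn triple on the left-hand side, are ring bonds on the right-hand side. The one changed group is a substituent on the benzene ring: a formyl group in the formyl member and a methoxymethyl group in the methoxymethyl member. On both sides of each reaction it stands meta to the ring carbon that bears C7. That places it on none of the labelled atoms and on no atom bonded to one.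

Right-hand side less left-hand side, taken between the separate, relaxed molecules of the two sides: that is either member's reaction energy; the reaction energies compared come from the single level B3LYP-D3(BJ)/def2-SVP, for the gas phase; lower means further towards the negative; at 1.0 kcal/mol or less apart, two reaction energies are too close to call; the same structures, optimised at B3LYP-D3(BJ)/def2-SVP, are used for both kinds of energy, and the harmonic frequencies come from that level; the conditions behind a free energy are an ideal gas at 1 atm for each molecule, and 298.15 K; where two molecules become one, the free motion of two is traded for vibration in one, and the entropy so lost puts the reaction energy in free energy above the electronic one.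

The formyl member has a reaction energy of -85.8 kcal/mol in electronic energy, the methoxymethyl member one of -84.3 kcal/mol: a difference of 1.5 kcal/mol, and the formyl member lies lower.

The reaction energies in free energy are -69.5 kcal/mol (the formyl member) and -68.2 kcal/mol (the methoxymethyl member); the difference comes to 1.3 kcal/mol, and the lower value belongs to the formyl member.

Subtracting the formyl member's reaction energy from the methoxymethyl member's gives the energy of a formal exchange: the methoxymethyl member's reaction forwards, the formyl member's backwards.

The shifts from electronic energy to free energy are +16.3 kcal/mol (the formyl member) and +16.1 kcal/mol (the methoxymethyl member); the difference between the two changes by 0.2 kcal/mol, from +1.5 kcal/mol to +1.3 kcal/mol.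

For 363 pairs from 281 reactions of the class, the median shift of a reaction energy is 16.9 kcal/mol in size, the median change of a difference 0.3 kcal/mol; eight in ten differences change by 0.8 kcal/mol or less; ranking is possible in electronic energy for 186 pairs: in free energy the ranking comes out the same in 170, opposite in none, too close to call in 16; that count includes this pair.

If the pair is a new one of this class, take the difference in free energy to be its value in electronic energy: within 0.8 kcal/mol of that value eight times out of ten; of the 186 ranked pairs the ranking survives in 170; single reaction energies are shifted at least twice as much, 16.9 kcal/mol against 0.3 kcal/mol in the median; the 0.8 kcal/mol reflects how the differences scatter, not how accurate the harmonic treatment is.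

This pair's own difference changes by 0.2 kcal/mol between the two settings, within the rule's 0.8 kcal/mol; the ranking is the same both times: the formyl member lies lower in electronic energy and in free energy.

How often such an estimate holds was counted on some computed cases of the class; for further cases it may hold less often.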